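The first thought on seeing `CC/[N:9]=[C:8](\C)[N:2](C)[C:7](=O)c1ccncc1>>CC[N:9](/[C:8](C)=[N:2]/C)[C:7](=O)c1ccncc1` would be that the carbonyl carbon C7 has to leave one nitrogen of the amidine and reach the other. The step drawn here, read from left to right, is a 1,3-shift of an acyl group between the two nitrogens of an amidine. In the reactant, C7 carries the oxygen and the pyridine ring and is bonded to N2. N2 also bears a methyl group and C8, and C8 bears a methyl group and is double-bonded to N9, which carries the ethyl group. In the product, C7 stands on N9 beside the ethyl group, and N2 with its methyl group is double-bonded to C8. C7-N9 forms and C7-N2 breaks. Within the amidine, N2-C8 rises to a double bond and C8-N9 drops to a single bond.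

The forecaster pictured a cyclic transition state built from N2, C8, N9 and C7, with the carbonyl carbon bridging the two nitrogens. The forecaster reasoned that N9 would act as the nucleophile toward C7. The amide conjugation of the reactant would have to be partly given up for C7 to turn pyramidal and bind both nitrogens. The pyridine ring on C7 was thought to make that carbon more electrophilic and to help the attack somewhat. The loss of conjugation and the cyclic arrangement were expected to outweigh that help. The forecaster judged the height of the barrier by comparison with other intramolecular acyl transfers through such rings. The two ends of the step were expected to lie close in energy, since they should differ only in an ethyl against a methyl group on the nitrogen that bears the acyl group. The forecaster concluded that a step so balanced should have its transition state at the centre of the path. C7-N2 and C7-N9 should be of nearly equal length, each stretched beyond a normal single bond and short of full separation. The forecaster expected C7-N2 to be marginally the shorter of the two.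

The transition state carries a single imaginary frequency of 223i cm-1. Two bonds share the motion of this mode: C7-N9 makes up 66% of the stretching of the two forming and breaking bonds in the imaginary mode, and C7-N2 makes up 34% of the stretching of the two forming and breaking bonds in the imaginary mode. For the bond that breaks, the calculation has C7-N2 at 1.40 Å at the reactant end of the path and then C7-N2 at 1.64 Å at the transition state. The forecast of 1.93 Å for C7-N2 came out 0.29 Å too long. For the new bond, the optimised structures have C7-N9 at 1.72 Å and then C7-N9 at 1.39 Å at the product end of the path. The blind forecast of 1.97 Å for C7-N9 at the transition state came out 0.25 Å too long.

How far have the bonds come? As a measure, by bond order is meant the Wiberg bond order in the IAO basis, by charge the IAO charge, at B3LYP-D3(BJ)/def2-SVP. The two bonds at the acyl carbon appear as C7-N9 with a bond order of 0.58 at the transition state and C7-N2 with a bond order of 0.67. Within the amidine, the computed structure has N2-C8 with a bond order of 1.38 and C8-N9 with a bond order of 1.44. The three reacting atoms can be followed by charge as well. The reactant end has C7 with a charge of 0.42 e at the reactant end of the path, and the computed saddle has C7 with a charge of 0.43 e at the transition state. For the departing nitrogen, the path runs from N2 with a charge of -0.19 e at the reactant end of the path to N2 with a charge of -0.21 e at the transition state. For the receiving nitrogen, it runs from N9 with a charge of -0.30 e at the reactant end of the path to N9 with a charge of -0.23 e at the transition state. C7-N9 has covered 51% of the way to its product bond order, and C7-N2 has covered 41% of the way to its product bond order. The two forming and breaking bonds have made 46% of their change in bond order on average. The blind forecast that the transition state would be central holds: the saddle point is central.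

The energies remain. For these, barriers are counted from the minimum at the reactant end of the path; unless something else is named they are given in free energy (low modes after Grimme, 1 atm), in the gas phase, at ωB97M-V/def2-TZVP//B3LYP-D3(BJ)/def2-SVP. The two ends are separated by a -0.5 kcal/mol reaction energy in free energy (low modes after Grimme, 1 atm) between the minima at the two ends of the path at ωB97M-V/def2-TZVP//B3LYP-D3(BJ)/def2-SVP in the gas phase. Keeping the structures of the saddle point and of the minima on both sides as B3LYP-D3(BJ)/def2-SVP gave them, the barrier in free energy (low modes after Grimme, 1 atm) above the minimum at the reactant end of the path in the gas phase is 25.4 kcal/mol at B3LYP-D3(BJ)/def2-SVP, 25.8 kcal/mol at B3LYP/6-31G(d), 23.8 kcal/mol at ωB97X-D/def2-SVP, 24.9 kcal/mol at ωB97X-D/def2-TZVP and 25.9 kcal/mol at ωB97M-V/def2-TZVP. The blind forecast of 30.0 kcal/mol for the barrier in free energy (low modes after Grimme, 1 atm) above the minimum at the reactant end of the path at ωB97M-V/def2-TZVP//B3LYP-D3(BJ)/def2-SVP in the gas phase came out 4.1 kcal/mol too high.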